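First the structures as drawn. `C=CC[N+:6](=[CH2:4])[O-:1]` carries an allyl group on N6. N6 is double-bonded to the methylene end C4 and single-bonded to O1, which bears the formal negative charge. C4 has no substituent. `C1CC1[C:5]#[CH:3]` is a terminal alkyne: C5 bears the cyclopropyl group and C3 bears one hydrogen. Each molecule offers two reacting ends, so I have two ways to join them.

One pairing sends C4 to C5 and O1 to C3. I call it the substituted carbon at carbon path: `C=CC[N+:6](=[CH2:4])[O-:1].C1CC1[C:5]#[CH:3]>>C=CC[N:6]1[CH2:4][C:5](C2CC2)=[CH:3][O:1]1`. C4-C5 forms and O1-C3 forms. The product is `C=CC[N:6]1[CH2:4][C:5](C2CC2)=[CH:3][O:1]1`, with the cyclopropyl group on the ring carbon bonded to C4.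

The other pairing sends C4 to C3 and O1 to C5. I call it the substituted carbon at oxygen path: `C=CC[N+:6](=[CH2:4])[O-:1].C1CC1[C:5]#[CH:3]>>C=CC[N:6]1[CH2:4][CH:3]=[C:5](C2CC2)[O:1]1`. C4-C3 forms and O1-C5 forms. The product is `C=CC[N:6]1[CH2:4][CH:3]=[C:5](C2CC2)[O:1]1`, with the cyclopropyl group on the ring carbon bonded to O1.

The two paths share a lot. On either one two bonds form, C4-N6 drops to a single bond, and the triple bond between C3 and C5 drops to a double bond. Each drawn product holds a ring of five atoms, with N6 and O1 bonded to each other. The drawing stops there. It gives me no energies.

What could be argued from the structures alone? The forecaster reasoned that the cyclopropyl group would act as a mild donor. The forecaster thought that this group should stay away from C4. It argued that a single oxygen atom would tolerate the substituted carbon C5. The forecaster reasoned that C4 would pair with the bare end C3. It thought that the negatively charged O1 would prefer C5 as the carbon able to stabilise developing positive character. The forecaster expected that the substituted carbon at oxygen path would have the lower barrier. It guessed a size for the gap between the two barriers as well.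

Energies are given in electronic energy at ωB97M-V/def2-TZVP//B3LYP-D3(BJ)/def2-SVP in the gas phase, unless something else is named, and a barrier is counted from the separated molecules. On the order of the two paths, the blind forecast that the substituted carbon at oxygen path would have the lower barrier holds: the barrier in electronic energy above the separated molecules at ωB97M-V/def2-TZVP//B3LYP-D3(BJ)/def2-SVP in the gas phase on the substituted carbon at oxygen path, 12.8 kcal/mol, is lower than that on the substituted carbon at carbon path, 14.1 kcal/mol. As for the size of the gap, the blind forecast of 2.5 kcal/mol for the gap by which the substituted carbon at oxygen path would lie below the other, both barriers taken in electronic energy above the separated molecules at ωB97M-V/def2-TZVP//B3LYP-D3(BJ)/def2-SVP in the gas phase, came out 1.2 kcal/mol too large, which counts as a hit.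

I set the two barriers against each other once more. The barrier in electronic energy above the separated molecules at ωB97M-V/def2-TZVP//B3LYP-D3(BJ)/def2-SVP in the gas phase of the substituted carbon at carbon path lies 1.3 kcal/mol above that of the substituted carbon at oxygen path. I commit to that. The substituted carbon at oxygen path is favoured over the substituted carbon at carbon path, of the paths computed.

Now I go to the saddle points. At each transition state the reacting atoms form a ring of five atoms: O1, N6, C4, C3 and C5. Before I read any bond or atom there, I fix my terms. By bond order is meant the Wiberg bond order in the IAO basis, by charge the IAO charge, at B3LYP-D3(BJ)/def2-SVP.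

I start with the path that pairs O1 with C5. That path shows C4-C3 at 2.15 Å and O1-C5 at 2.21 Å at the transition state of the substituted carbon at oxygen path. On the other pairing I find C4-C5 at 2.20 Å and O1-C3 at 2.12 Å at the transition state of the substituted carbon at carbon path. C4-C5 and O1-C3 are about equally far along at the transition state of the substituted carbon at carbon path.

How far along the way from reactants to product do the two saddle points stand? The transition state is early in both paths.

Next the charges, atom by atom. I begin with C4, the carbon that forms a new bond on both paths. The charge on C4 at the transition state of the substituted carbon at oxygen path, -0.18 e, and that at the transition state of the substituted carbon at carbon path, -0.20 e, are about the same. Then O1. Here I set side by side -0.45 e on O1 at the transition state of the substituted carbon at oxygen path and -0.43 e on O1 at the transition state of the substituted carbon at carbon path.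

The alkyne carbons come next. The pairing of C4 with C3 puts -0.28 e on C3 at the transition state of the substituted carbon at oxygen path and 0.02 e on C5. The pairing of C4 with C5 puts -0.09 e on C5 at the transition state of the substituted carbon at carbon path and -0.18 e on C3.

What about the two products themselves? The reaction energy in electronic energy between the separate, relaxed molecules of the two sides at ωB97M-V/def2-TZVP//B3LYP-D3(BJ)/def2-SVP in the gas phase on the substituted carbon at carbon path, -49.9 kcal/mol, is higher than that on the substituted carbon at oxygen path, -52.6 kcal/mol.

One comparison remains. The barrier in electronic energy above the separated molecules at B3LYP-D3(BJ)/def2-SVP in the gas phase on the substituted carbon at carbon path, 9.5 kcal/mol, is higher than that on the substituted carbon at oxygen path, 7.8 kcal/mol.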